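Two bonds have to be made in `O=[C:2]=[C:6](F)F.CC[C:3]#[C:1]C(=O)N(C)C>>CC[C:3]1=[C:1](C(=O)N(C)C)[C:6](F)(F)[C:2]1=O`: C6-C1 and C2-C3. The drawing breaks none outright: C6-C2 drops to a single bond and C3-C1 drops to a double bond. The product holds a four-membered ring.

As drawn, from left to right, this step is a [2+2] cycloaddition of a ketene with an alkyne to a cyclobutenone.

Partner A is `O=[C:2]=[C:6](F)F`, which bears C2 and C6, and partner B is `CC[C:3]#[C:1]C(=O)N(C)C`, which bears C1 and C3.

Now the groups on the reacting atoms. C6 carries two fluorine atoms, and C2 carries the oxygen. C1 carries the dimethylamide group, and C3 carries an ethyl group. Each partner thus has two different ends. Do C6-C1 and C2-C3 form in one even motion, or does one of them run ahead? Where between reactant and product does the transition state lie?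

The optimised saddle point has a single imaginary frequency of 327i cm-1 and lengths of 2.75 Å for C6-C1 and 1.96 Å for C2-C3 at the transition state. For comparison, the finished ring has a C6-C1 distance of 1.52 Å at the product end of the path and a C2-C3 distance of 1.50 Å.

How far has each new bond come? For this question and the ones behind it, the charges are IAO charges and the bond orders are of Wiberg's kind, in the IAO basis, at B3LYP-D3(BJ)/def2-SVP. C6-C1 has made 8% of its change in bond order at the transition state, while C2-C3 has made 33% of its change in bond order. Along the path C6-C1 lags behind C2-C3. Which bond carries the motion across the saddle point? C2-C3 makes up 97% of the stretching of the two forming bonds in the imaginary mode.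

What remains of the multiple bonds at this point? The calculation has a C6-C2 bond order of 1.46 at the transition state and a C3-C1 bond order of 2.38.

Where does that place the whole structure? On average the two forming bonds stand at 21% of their change in bond order, with a synchronicity of 0.40 at the transition state. This is an early transition state. The path runs in two stages through a single transition state, with no minimum between them.

Which way do electrons go between the partners? The frontier orbitals come in here: the gap from the HOMO of partner A to the LUMO of partner B at B3LYP-D3(BJ)/def2-SVP, 6.0 eV, is larger than the gap from the HOMO of partner B to the LUMO of partner A at B3LYP-D3(BJ)/def2-SVP, 3.8 eV. On partner B, the computed path has C1 with a charge of -0.13 e at the reactant end of the path, and then C1 with a charge of -0.03 e at the transition state. On partner A, it has C2 with a charge of 0.34 e at the reactant end of the path, and then C2 with a charge of 0.28 e at the transition state.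

How high is the climb to this structure, and where does the step end? For the energies, the setting, unless another is named: enthalpy, M06-2X/def2-TZVP//B3LYP-D3(BJ)/def2-SVP, the gas phase, with a barrier measured from the complex of the two partners. The calculation gives a 12.1 kcal/mol barrier at M06-2X/def2-TZVP//B3LYP-D3(BJ)/def2-SVP in the gas phase, in enthalpy, above the complex of the two partners. For the whole step, it has a -62.0 kcal/mol reaction energy at M06-2X/def2-TZVP//B3LYP-D3(BJ)/def2-SVP in the gas phase, in enthalpy, between the minima at the two ends of the path.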